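What could the forecaster see, and what could it not? It had the drawing of the step and the list of bonds that change: `CC[S@@:1]([CH2:2][CH3:6])=[N:7]C(=O)c1cccc(F)c1>>[CH2:6]=[CH2:2].CC[S:1][NH:7]C(=O)c1cccc(F)c1`. The step drawn here, read from left to right, is a syn elimination of a sulfilimine over five centres, the nitrogen taking the beta hydrogen, giving an alkene and a sulfenamide. S1 carries two ethyl groups and a double bond to N7, and N7 carries the acyl group with its meta-fluorophenyl ring. In the ethyl group that reacts, C2 is bonded to sulfur and C6 holds H6. H6-N7 forms, H6-C6 breaks, C2-S1 breaks, C6-C2 rises to a double bond, and S1-N7 drops to a single bond. What stayed hidden from the forecaster was every energy, length and charge of the calculation.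

The forecaster pictured a cyclic transition state with the sulfur-nitrogen bond acting as an internal base. The forecaster reasoned that the acyl group would draw the nitrogen lone pair into the carbonyl and make the hydrogen transfer harder. The forecaster argued that the same group would stabilise the negative charge developing on N7. The ethyl group was thought to have no activation at its beta position. The forecaster inferred a figure for the barrier from this balance. The forecaster expected H6-C6 and H6-N7 to reach the same length at the transition state. C2-S1 should be elongated at that point and still unbroken. The forecaster concluded that the transition state would be central.

Each of these claims needs its own evidence. The first thing to establish is whether a saddle point joins the two sides. The optimised structure has a single imaginary frequency of 1134i cm-1. Which bonds carry that motion? H6-N7 makes up 53% of the stretching of the three forming and breaking bonds in the imaginary mode, H6-C6 makes up 46% of the stretching of the three forming and breaking bonds in the imaginary mode and C2-S1 makes up 0% of the stretching of the three forming and breaking bonds in the imaginary mode. The arrangement of the reacting atoms also has to be known, and the saddle point has an angle H6-C6-C2-S1 of 0° at the transition state.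

Where does H6 stand between its two neighbours? On the carbon side, the path has H6-C6 at 1.10 Å at the reactant end of the path and then H6-C6 at 1.31 Å at the transition state. The forecast of 1.35 Å for H6-C6 turned out 0.04 Å too long, which counts as a hit. On the nitrogen side, the path closes with H6-N7 at 1.02 Å at the product end of the path, and the saddle point has H6-N7 at 1.39 Å at the transition state. The forecast of 1.35 Å for H6-N7 turned out 0.04 Å too short, which counts as a hit. What of the bond to sulfur? The path has C2-S1 at 1.85 Å at the reactant end of the path and then C2-S1 at 2.41 Å at the transition state.

Lengths alone leave open how much of each bond survives at the saddle point, so bond orders are needed. Bond orders are Wiberg bond orders in the IAO basis and charges are IAO charges, at B3LYP-D3(BJ)/def2-SVP. The new bond to nitrogen has an H6-N7 bond order of 0.39 at the transition state. The link between the two ethyl carbons has a C6-C2 bond order of 1.38. Of the two breaking bonds, the bond order of H6-C6 at the transition state, 0.51, is larger than that of C2-S1, 0.43. The charges at the two ends of C2-S1 come next. The path shows a charge of 0.86 e on S1 at the reactant end of the path and then a charge of 0.51 e on S1 at the transition state. On the carbon end it shows a charge of -0.34 e on C2 at the reactant end of the path and then a charge of -0.23 e on C2 at the transition state.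

Does the path hold one event or several? Along the path the bonds change in one stage, and along the path H6-C6 and H6-N7 change together. How far has each bond come? H6-N7 has covered 44% of the way to its product bond order at the transition state, H6-C6 has covered 47% of the way to its product bond order and C2-S1 has covered 52% of the way to its product bond order. On average the three forming and breaking bonds stand at 48% of their change in bond order. The blind forecast that the transition state would be central holds: the saddle point is central.

That leaves the energy, and any energy needs its terms stated. Unless something else is named, an energy here is an enthalpy at ωB97M-V/def2-TZVP on geometries from B3LYP-D3(BJ)/def2-SVP in the gas phase and a barrier is counted from the reactant at its lowest located minimum. For the step as a whole, the calculation has a reaction energy of 4.7 kcal/mol at ωB97M-V/def2-TZVP//B3LYP-D3(BJ)/def2-SVP in the gas phase, in enthalpy, between the separate, relaxed molecules of the two sides. How much does a surrounding medium matter? Going from the gas phase to the SMD (solvation model based on density) continuum model of acetonitrile at B3LYP-D3(BJ)/def2-SVP, in electronic energy, raises the barrier, counted from the reactant at its lowest located minimum, by 2.1 kcal/mol. Going from the gas phase to the SMD (solvation model based on density) continuum model of toluene at B3LYP-D3(BJ)/def2-SVP, in electronic energy, moves the barrier, counted from the reactant at its lowest located minimum, by 0.7 kcal/mol: the two values count as about the same. How high is the climb, and how much does it depend on the method? One set of structures, the saddle point and the minima on both sides as optimised at B3LYP-D3(BJ)/def2-SVP, gives a barrier in enthalpy above the reactant at its lowest located minimum in the gas phase of 22.0 kcal/mol at B3LYP-D3(BJ)/def2-SVP, 30.9 kcal/mol at M06-2X/def2-TZVP, 28.4 kcal/mol at PBE0-D3(BJ)/def2-TZVP, 26.5 kcal/mol at ωB97X-D/def2-SVP and 32.3 kcal/mol at ωB97M-V/def2-TZVP. The blind forecast of 27.0 kcal/mol for the barrier in enthalpy above the reactant at its lowest located minimum at ωB97M-V/def2-TZVP//B3LYP-D3(BJ)/def2-SVP in the gas phase turned out 5.3 kcal/mol too low.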